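In `C=C/[CH:7]=[N+:6](/C)[O-:2].FC(F)(F)[N:3]=[CH2:4]>>C=C[C@@H:7]1[N:6](C)[O:2][N:3](C(F)(F)F)[CH2:4]1`, the nitrone carbon C7 carries a vinyl group and one hydrogen, its neighbour N6 carries a methyl group and the formal positive charge, and O2, bonded to N6, carries the formal negative charge. In the imine, N3 carries a trifluoromethyl group and is double-bonded to C4, a methylene end with two hydrogens. The step drawn here, read from left to right, is a 1,3-dipolar cycloaddition of a nitrone to an imine. This way round is one of two ways in which these two partners could add; calculation alone does not settle which way such partners take in an experiment. Two bonds form. The new bond C7-C4 joins the nitrone carbon to the methylene end of the imine. The new bond O2-N3 joins the nitrone oxygen to the imine nitrogen. C7-N6 drops to a single bond, and C4-N3 drops to a single bond. The product is drawn without formal charges. Its ring has five atoms, three from the nitrone (C7, N6, O2) and two from the imine (N3, C4), with O2 between the two nitrogens and C7 next to C4. In the product, C7 has four different substituents and is drawn in one configuration. Nothing was optimised in a solvent model: the gas-phase geometries are kept, and the energy in such a model is computed on them as they are; as its zero a barrier has the separated molecules; the level is B3LYP-D3(BJ)/def2-SVP throughout, and the kind of energy is electronic. From the gas phase to a conductor-like polarizable continuum model of acetonitrile this step's barrier goes from 15.4 kcal/mol to 15.5 kcal/mol: a change of +0.1 kcal/mol. Taking the 63 counted steps of the class together, the same change of medium shifts the barrier by +3.7 kcal/mol in the median, and by +2.4 kcal/mol to +4.8 kcal/mol in eight of ten; this step does not belong to those counted and lies below that span; most steps with a note of their own were left out of such counts, and so was this one. If a further step of this class is in question, add 3.7 kcal/mol to its barrier in the gas phase to estimate the one in the conductor-like model of acetonitrile; the margin that goes with the estimate is 1.3 kcal/mol, the span's greatest distance from the median; the margin is as wide as the shift scatters in the class and says nothing of a model's accuracy. Taking this step as the case, 15.4 kcal/mol plus 3.7 kcal/mol is 19.1 kcal/mol; the calculation in the conductor-like model of acetonitrile gives 15.5 kcal/mol, and that leaves 3.6 kcal/mol, outside the margin; had nothing been added, only 0.1 kcal/mol would lie between the two: this step is served better without the rule. This step's numbers are for its endo transition state, which lies above the exo one.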